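The bonds to be made in `COC(=O)[C:3]#[N+:9][N-:7]C.c1coc([C:1]#[N:6])n1>>COC(=O)[c:3]1[n:9][n:7](C)[c:1](-c2ncco2)[n:6]1` are two, C3-N6 and N7-C1, and as drawn none breaks: through these two bonds the atoms C3, N9, N7, C1 and N6 close into a new ring. The left-hand molecule offers a chain of three reacting atoms. C3 carries a methyl ester group through its carbonyl carbon and is joined by a triple bond to N9, which bears a formal positive charge. N9 is singly bonded to N7, which bears a formal negative charge and a methyl group. The right-hand molecule is an oxazole, a five-membered ring holding one oxygen and one nitrogen. The ring carbon that stands between these two atoms carries a cyano group, whose carbon is C1 and whose nitrogen is N6, joined to each other by a triple bond. The new ring of the product has five atoms, three of them nitrogen, and the drawing gives it no formal charge. In it, C3 bears the ester group and is bound to both N9 and N6, C1 bears the oxazole ring and is bound to both N6 and N7, and N7 bears its methyl group between N9 and C1.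

The numbers of 55 reactions of our own computing, each, as drawn, a 1,3-dipolar cycloaddition of a nitrile imine to a nitrile, stand together on a card (a summary in numbers, counted over reactions of one class) of this reaction's class; all of them pair a nitrile imine with a nitrile whose cyano group stands on a saturated carbon or an aromatic ring, a cyanoformate ester, a carbamoyl cyanide, a sulfonyl cyanide, or an N,N-disubstituted cyanamide. Measured from the separated molecules, every barrier here is an electronic energy at ωB97M-V/def2-TZVP//B3LYP-D3(BJ)/def2-SVP in the gas phase. On the card the middle eight tenths of the barriers run from 2.1 kcal/mol to 8.5 kcal/mol, around a median of 5.7 kcal/mol. Estimating each member by the median of all the others gives a mean absolute error of 2.3 kcal/mol, and 47% of the members come out within two kcal/mol. The estimate for this reaction is 5.6 kcal/mol: the median of the members beside it. Calculated, this reaction's barrier is 7.6 kcal/mol. That lies inside the span of the card's middle eight tenths. The estimate is 2.0 kcal/mol too low; this miss is about as large as the card's mean error, 2.3 kcal/mol. At the saddle point, for C3-N6 eight of ten of the card's reactions have 1.96 Å to 2.38 Å, the card estimates 2.11 Å, and the calculation gives 2.25 Å; for N7-C1 eight of ten of the card's reactions have 2.14 Å to 2.70 Å, the card estimates 2.34 Å, and the calculation gives 2.25 Å. In the calculation the two forming bonds are equally long to within 0.03 Å; the estimate makes N7-C1 the longer.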